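`[F:1][C:2][Cl:6].C1COC([SiH3:5])O1`

The bonds to settle on the board are C2-Si5 and C2-H5, which form, and Si5-H5, which breaks, in this reaction: `[F:1][C:2][Cl:6].C1COC([SiH3:5])O1>>C1COC([SiH2:5][C@H:2]([F:1])[Cl:6])O1`. As drawn, from left to right, this step is an insertion of a singlet carbene into the Si-H bond of a hydrosilane. Partner A is `[F:1][C:2][Cl:6]`, which bears F1, C2 and Cl6, and partner B is `[SiH3:5]C1OCCO1`, which bears Si5 and H5.

Let us read the structures slowly. In partner A, C2 carries two substituents, F1 and Cl6. In the product it carries four: F1, Cl6, Si5 and H5. Partner B has a five-membered ring with two oxygens in it. Si5 is bonded to the ring carbon between those two oxygens, and H5 is bonded to Si5. H5 has to leave Si5 and end up on C2, and Si5 ends up joined to C2. One atom, C2, takes both new bonds.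

That leaves us with open questions. When the partners meet at the saddle point, how long are the three bonds? How far has each of them come? Which pairing of frontier orbitals lies closer? What does bending each partner cost? How high is the climb, and where does the step end?

We take the geometry to begin with. The optimised structure has C2-Si5 at 2.15 Å and C2-H5 at 1.79 Å and Si5-H5 at 1.56 Å at the transition state. For a scale, we look at the ends of the path. The two new bonds arrive at C2-Si5 at 1.92 Å at the product end of the path and C2-H5 at 1.10 Å. The bond being broken starts out with Si5-H5 at 1.49 Å at the reactant end of the path. The saddle point carries a single imaginary frequency of 338i cm-1. Which atoms move in that mode? Of the stretching of the three forming and breaking bonds in the imaginary mode, C2-H5 makes up 80%.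

We turn to bond orders; the bond orders are of Wiberg's kind, in the IAO basis, at B3LYP-D3(BJ)/def2-SVP. How far has each bond come? C2-Si5 stands at 52% of its change in bond order at the transition state, and C2-H5 stands at 33% of its change in bond order. For the bond that breaks, Si5-H5 stands at 36% of its change in bond order. Which bond has come furthest? At the transition state, C2-Si5 is further along than C2-H5, and C2-Si5 is further along than Si5-H5 at the transition state. Si5-H5 and C2-H5 are about equally far along at the transition state. Where does this structure lie between the two ends? The three forming and breaking bonds have made 40% of their change in bond order on average at the transition state, and this is a central transition state. And the course of the path as a whole? Along the path the bonds change in one stage.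

F1 and Cl6 remain bonded to C2 on both sides of the drawn reaction. What does the calculation make of those two bonds? At the saddle point it has F1-C2 with a bond order of 1.08 at the transition state and C2-Cl6 with a bond order of 1.14.

Next, the electrons. Each partner has a filled orbital and an empty one, and two pairings are possible. Which pairing lies closer? The gap from the HOMO of partner A to the LUMO of partner B at B3LYP-D3(BJ)/def2-SVP, 8.6 eV, is larger than the gap from the HOMO of partner B to the LUMO of partner A at B3LYP-D3(BJ)/def2-SVP, 3.8 eV.

Now the energies enter. Unless the sentence names something else, read every energy as electronic energy at ωB97M-V/def2-TZVP on geometries from B3LYP-D3(BJ)/def2-SVP in the gas phase and every barrier as measured from the complex of the two partners. For this step we get a barrier that comes to 8.5 kcal/mol in electronic energy above the complex of the two partners at ωB97M-V/def2-TZVP//B3LYP-D3(BJ)/def2-SVP in the gas phase. What does it take to bend each partner into its shape at the saddle point? The electronic distortion energy of partner B at B3LYP-D3(BJ)/def2-SVP in the gas phase, 7.1 kcal/mol, is larger than that of partner A, 0.4 kcal/mol. Against that cost stands an electronic interaction energy of -4.6 kcal/mol between the two distorted partners at the transition state at B3LYP-D3(BJ)/def2-SVP in the gas phase. The 0.4 kcal/mol of electronic energy to distort partner A, the 7.1 kcal/mol of electronic energy to distort partner B and the electronic interaction energy of -4.6 kcal/mol between them add up to the barrier of 2.9 kcal/mol in electronic energy above the separated molecules at B3LYP-D3(BJ)/def2-SVP in the gas phase. Where does the step end? It ends with a reaction energy of -64.6 kcal/mol in electronic energy between the minima at the two ends of the path at ωB97M-V/def2-TZVP//B3LYP-D3(BJ)/def2-SVP in the gas phase.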